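`C[C:4]#[N+:2][S-:5].C1CC[C:9](=[O:1])C1>>C[C:4]1=[N:2][S:5][C:9]2(CCCC2)[O:1]1`

`FC(F)[C:4]#[N+:2][S-:5].C1CC[C:9](=[O:1])C1>>FC(F)[C:4]1=[N:2][S:5][C:9]2(CCCC2)[O:1]1`

Taken from left to right as drawn, the one reaction is a 1,3-dipolar cycloaddition of a nitrile sulfide to a carbonyl group and so is the other.

One change separates the two drawings: the methyl member has a methyl group on C4, and the difluoromethyl member has a difluoromethyl group there. In both members the left-hand side is two separate molecules. One is the nitrile sulfide, a chain of C4, N2 and S5 with a triple bond C4-N2, a formal plus charge on N2 and a formal minus charge on S5. The other is cyclopentanone, with a double bond between C9 and O1. The right-hand side is one molecule with two bonds absent on the left: C4-O1 and S5-C9. This molecule has a new five-membered ring of two carbons, one nitrogen, one sulfur and one oxygen. C9 belongs to this ring and to the carbocycle of the former cyclopentanone. O1-C9 drops to a single bond, C4-N2 is drawn double on the right, and both formal charges are gone. The changed group sits directly on C4, an atom whose bonds change, on each side: at the end of the open chain on the left, and on the new ring on the right. Its own carbon has no bond that changes.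

For both members the reaction energy is taken between the separate, relaxed molecules of the two sides, right-hand side less left-hand side; the same structures, those optimised at B3LYP-D3(BJ)/def2-SVP, are used at both levels; only the level changes; the reaction energies stay electronic and in the gas phase; lower means more negative or less positive, and a lower member is named only where the two differ by more than 1.0 kcal/mol.

At M06-2X/def2-TZVP the reaction energy of the methyl member is -32.3 kcal/mol and that of the difluoromethyl member -39.5 kcal/mol, so that the difluoromethyl member lies 7.2 kcal/mol lower.

The methyl member's reaction energy at ωB97M-V/def2-TZVP amounts to -36.9 kcal/mol, the difluoromethyl member's to -43.7 kcal/mol; the difference comes to 6.8 kcal/mol, and the lower value belongs to the difluoromethyl member.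

Subtracting the methyl member's reaction energy from the difluoromethyl member's gives the energy of a formal exchange: the difluoromethyl member's reaction forwards, the methyl member's backwards.

As the level changes, the methyl member's reaction energy shifts by -4.6 kcal/mol, the difluoromethyl member's by -4.2 kcal/mol; with its sign, the difference is -7.2 kcal/mol before and -6.8 kcal/mol after the change, 0.4 kcal/mol apart.

The count for this class covers 38 pairs built from 36 reactions: a reaction energy shifts by 4.0 kcal/mol in the median, a difference by 0.7 kcal/mol (sizes only); eight in ten differences change by 1.0 kcal/mol at most; ranking is possible at M06-2X/def2-TZVP for 34 pairs: at ωB97M-V/def2-TZVP the ranking comes out the same in 30, opposite in none, too close to call in 4; this pair is part of that count.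

If a further pair from the class is to be judged, estimate the difference at ωB97M-V/def2-TZVP by the one at M06-2X/def2-TZVP; eight times out of ten the two lie within 1.0 kcal/mol; the ranking is kept in 30 of 34 ranked pairs; single reaction energies are shifted at least twice as much, 4.0 kcal/mol against 0.7 kcal/mol in the median; whether either level is right in itself, these counts do not say.

This pair's own difference changes by 0.4 kcal/mol between the two settings, within the rule's 1.0 kcal/mol; the ranking is the same both times: the difluoromethyl member lies lower at M06-2X/def2-TZVP and at ωB97M-V/def2-TZVP.

How often such an estimate holds was counted on some computed cases of the class; for further cases it may hold less often.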